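`CCCC1(CCC)C[C:9](=[O+:5][O-:7])C1`

Which bonds have to be made or broken at C9, O5 and O7 in `CCCC1(CCC)C[C:9](=[O+:5][O-:7])C1>>CCCC1(CCC)C[C:9]2(C1)[O:5][O:7]2`?

As drawn, from left to right, this step is a closure of a carbonyl oxide to a dioxirane.

What does the reactant carry at the reacting atoms? C9 is a member of a four-membered carbon ring, and its two ring neighbours are methylene carbons. Across the ring from C9 stands a quaternary carbon bearing two propyl groups. Outside the ring, C9 is double-bonded to O5, which carries the formal positive charge. O5 is singly bonded to O7, a terminal oxygen, which carries the formal negative charge.

Which bonds change? C9-O7 forms. C9-O5 drops to a single bond.

What is new in the product? A three-membered ring of C9, O5 and O7 now stands on the four-membered ring, and the two rings share C9 as a spiro centre. C9 bears both oxygens, and neither oxygen carries a formal charge.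

In this class one molecule passes through the saddle point; its barriers here are measured from the reactant at its lowest located minimum, at B3LYP-D3(BJ)/def2-SVP, gas phase, on that level's own geometries and harmonic frequencies. Zero-point energy is what a molecule's vibrations keep at absolute zero; a barrier takes in its change from starting point to saddle point. -0.9 kcal/mol: that is the correction of this step, whose barrier is 19.7 kcal/mol in electronic energy and 18.8 kcal/mol with zero-point energy. With 32 of the class's steps counted the median correction is -0.9 kcal/mol; four in five range from -1.4 kcal/mol to -0.7 kcal/mol; the step told here lies inside that range. Once 0.9 kcal/mol was taken off, the electronic barrier came within the margin, 0.5 kcal/mol, of the barrier with zero-point energy in at least four of five counted steps; estimate a further step likewise. Applied here the rule yields 18.8 kcal/mol, the calculation 18.8 kcal/mol; that leaves 0.0 kcal/mol, which is inside the margin.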